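`Clc1ccc([C:3]2=[CH:7][CH:2]=[CH:9][C@H:8]2[SiH3:6])cc1>>Clc1ccc([C@@:3]2([SiH3:6])[CH:8]=[CH:9][CH:2]=[CH:7]2)cc1`

`CO[C:3]1=[CH:7][CH:2]=[CH:9][C@@H:8]1[SiH3:6]>>CO[C@@:3]1([SiH3:6])[CH:7]=[CH:2][CH:9]=[CH:8]1`

The two reactions drawn here belong to one class: read from left to right, each is a [1,5]-sigmatropic shift of a silyl group around a cyclopentadiene ring.

The ring and the silyl group are the same in the 4-chlorophenyl member and the methoxy member. Each starts from a five-membered carbon ring, a cyclopentadiene with two ring double bonds, C3-C7 and C2-C9, and with C8 as its one saturated ring carbon. C8 carries a hydrogen and the silyl group, whose silicon is Si6. C8 and C3 are ring neighbours. In both members the Si6-C8 bond breaks and the Si6-C3 bond forms, which takes the silyl group across to the neighbouring ring carbon. The double bonds shift with it: C3-C7 drops to a single bond, C2-C9 drops to a single bond, C8-C9 rises to a double bond and C7-C2 rises to a double bond. The one change between the members is the group on C3: a 4-chlorophenyl ring in the 4-chlorophenyl member, a methoxy group in the methoxy member. That group sits directly on C3, an atom that gains a bond to silicon, and it stays there. Each product is again a cyclopentadiene, now with C3 as the saturated ring carbon, holding both the silyl group and the group that varies, while C8 keeps its hydrogen and is part of a double bond.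

A gap is called only where it is larger than 1.0 kcal/mol; either member's barrier starts from the reactant at its lowest located minimum; the numbers compared are electronic energies in the gas phase; the energies at both levels rest on the geometries optimised at B3LYP-D3(BJ)/def2-SVP.

At B3LYP-D3(BJ)/def2-SVP, the 4-chlorophenyl member has a barrier of 17.2 kcal/mol and the methoxy member one of 20.9 kcal/mol; between the two lies a gap of 3.7 kcal/mol, the 4-chlorophenyl member being the lower.

The 4-chlorophenyl member's barrier stands at 14.5 kcal/mol and the methoxy member's at 19.3 kcal/mol at ωB97M-V/def2-TZVP: the two lie 4.8 kcal/mol apart, and the 4-chlorophenyl member has the lower barrier.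

Between B3LYP-D3(BJ)/def2-SVP and ωB97M-V/def2-TZVP the two barriers move by -2.7 kcal/mol (the 4-chlorophenyl member) and -1.6 kcal/mol (the methoxy member); the gap between the two, counted as the methoxy member's barrier less the 4-chlorophenyl member's, changes from +3.7 kcal/mol to +4.8 kcal/mol, by 1.1 kcal/mol.

Across 132 counted pairs of 107 reactions in this class, by size, the median move is 1.8 kcal/mol for a barrier and 0.6 kcal/mol for a gap, and eight gaps of ten move by 1.0 kcal/mol or less; among the 98 pairs with a called gap at B3LYP-D3(BJ)/def2-SVP the order is the same at ωB97M-V/def2-TZVP for 96, the other way round for none and too close to call for 2; the count holds this pair too.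

When a further pair of the class is taken up, the gap at ωB97M-V/def2-TZVP is estimated as the gap at B3LYP-D3(BJ)/def2-SVP, plus or minus 1.0 kcal/mol in eight cases of ten; the barriers themselves move at least twice as far: 1.8 kcal/mol in the median against 0.6 kcal/mol; none of these numbers says how accurate either level is.

This pair's gap moves by 1.1 kcal/mol, beyond the 1.0 kcal/mol that eight of ten keep; the 4-chlorophenyl member has the lower barrier at B3LYP-D3(BJ)/def2-SVP and at ωB97M-V/def2-TZVP alike: the order holds.

How often such an estimate holds was counted on some computed cases of the class; for further cases it may hold less often.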